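Begin at the reactant end of the path, with nothing taken on trust but the drawing: `[CH2:6]=[S+:2][O-:1].C[C:7]#[C:4]c1ncco1>>C[C:7]1=[C:4](c2ncco2)[CH2:6][S:2][O:1]1`. On the left, C6 is a methylene carbon double-bonded to S2, and S2 carries O1; the positive formal charge stands on S2 and the negative one on O1. In the other reactant, C4 and C7 share a triple bond, C7 carries a methyl group, and C4 carries a five-membered ring with one nitrogen and one oxygen in it. As drawn, from left to right, this step is a 1,3-dipolar cycloaddition of a sulfine (a thiocarbonyl oxide) to an alkyne.

Compare the two sides atom by atom. C6-C4 forms and O1-C7 forms, so the new ring runs O1, S2, C6, C4, C7 and holds five atoms. C4-C7 drops to a double bond, and C6-S2 drops to a single bond. On the right, C7 bears the methyl group and O1, C4 bears the nitrogen-and-oxygen ring and C6, S2 stands between C6 and O1, and no formal charge remains.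

A drawing gives connections and nothing beyond them, so every claim about position or height has to come from numbers. The terms of those numbers come next. The level is B3LYP-D3(BJ)/def2-SVP in the gas phase and the energies are given in electronic energy, unless something else is named; a barrier is counted from the complex of the two partners. The bond orders are of Wiberg's kind, in the IAO basis and the charges are IAO charges.

Where does the transition state lie? The transition state lies at 36% of the stretch of the path in which the bonds change. What do C6-C4 and O1-C7 look like at that point? At 36% of the stretch of the path in which the bonds change the electronic energy at B3LYP-D3(BJ)/def2-SVP in the gas phase is 18.2 kcal/mol above the complex of the two partners, with C6-C4 at 2.18 Å (bond order 0.34), O1-C7 at 2.24 Å (0.26). How far have the bond changes come there, judged from the bonds themselves? Judged by how far the bond changes have come, the transition state is early.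

How high is the barrier, and what does a second level of theory make of it? The calculation gives an 18.2 kcal/mol barrier in electronic energy above the complex of the two partners at B3LYP-D3(BJ)/def2-SVP in the gas phase. Beside it stands a 24.3 kcal/mol barrier in electronic energy above the complex of the two partners at ωB97M-V/def2-TZVP//B3LYP-D3(BJ)/def2-SVP in the gas phase. The path has a single stage.

And where do C6-C4 and O1-C7 stand beyond the transition state? At 77% of the stretch of the path in which the bonds change the electronic energy at B3LYP-D3(BJ)/def2-SVP in the gas phase is 14.4 kcal/mol below the complex of the two partners, with C6-C4 at 1.66 Å (bond order 0.91), O1-C7 at 1.78 Å (0.78). The point at 77% of that stretch is not the path's end: its energy stands 46.3 kcal/mol above the minimum at the product end of the path. The step has a reaction energy in electronic energy between the minima at the two ends of the path at B3LYP-D3(BJ)/def2-SVP in the gas phase that comes to -60.7 kcal/mol. A basis as small as def2-SVP describes oxidised sulfur poorly. On the same geometries the more reliable ωB97M-V/def2-TZVP gives this step a reaction energy of -51.4 kcal/mol.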